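The bromo member: `O=[C:5]=[CH:2]Br.FC[CH:8]=[O:6]>>O=[C:5]1[C@H:2](Br)[C@H:8](CF)[O:6]1`. The fluoro member: `O=[C:5]=[CH:2]F.FC[CH:8]=[O:6]>>O=[C:5]1[C@H:2](F)[C@H:8](CF)[O:6]1`.

One class holds both reactions shown: taken from left to right as drawn, either one is a [2+2] cycloaddition of a ketene with a carbonyl compound to a beta-lactone.

Same in both members: the aldehyde on the left-hand side, its C8 carrying a fluoromethyl group and doubly bonded to O6, and the four atoms that react, C2, C5, O6 and C8. Its partner on the left-hand side is a ketene: C5 holds the ketene oxygen and is doubly bonded to C2, and C2 carries one hydrogen and the group that varies. The right-hand side is one molecule, with a four-membered ring of C2, C5, O6 and C8. Two bonds are new there: C2-C8 forms and C5-O6 forms. C2-C5 drops to a single bond, and C8-O6 drops to a single bond. The one change of group: a bromine atom in the bromo member, a fluorine atom in the fluoro member. On both sides it sits directly on C2, one of the atoms whose bonds change.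

Reactants and products keep their gas-phase structures, and the solvent model is applied to these in a single-point calculation; the four reaction energies are electronic energies, computed at B3LYP-D3(BJ)/def2-SVP; lower means further towards the negative; at 1.0 kcal/mol or less apart, two reaction energies are too close to call; one definition serves both members: right-hand side less left-hand side, taken between the separate, relaxed molecules of the two sides.

In the gas phase, -36.8 kcal/mol is computed as the reaction energy of the bromo member, -45.8 kcal/mol as that of the fluoro member: the fluoro member is lower in reaction energy by 9.0 kcal/mol.

Taken in a conductor-like polarizable continuum model of toluene, the reaction energy is -37.4 kcal/mol in the bromo member's case and -46.6 kcal/mol in the fluoro member's; the fluoro member's reaction energy is the lower of the two, by 9.2 kcal/mol.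

The fluoro member's reaction energy less the bromo member's equals the energy of an exchange on paper, in which the fluoro member's reaction runs forwards and the bromo member's backwards.

As the medium changes, the bromo member's reaction energy shifts by -0.6 kcal/mol, the fluoro member's by -0.8 kcal/mol; that takes the difference from -9.0 kcal/mol to -9.2 kcal/mol: a change of 0.2 kcal/mol.

For 461 pairs from 357 reactions of the class, one reaction energy shifts by 0.2 kcal/mol and a pair's difference by 0.2 kcal/mol (median sizes); in eight pairs out of ten the difference changes by 0.4 kcal/mol at most; a lower member is named in the gas phase in 393 pairs; in the conductor-like model of toluene that member stays lower in 387, gives way in none, and the call is too close in 6; that count includes this pair.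

Looking ahead to the next pair of this class, carry the difference in the gas phase over unchanged; eight times out of ten the difference in the conductor-like model of toluene lies within 0.4 kcal/mol of that; of the 393 ranked pairs the ranking survives in 387; in this class one reaction energy alone shifts no more than a difference changes: 0.2 kcal/mol against 0.2 kcal/mol in the median; what is measured is the change of medium, not the error of the continuum model.

Carried over unchanged, this pair's difference would be off by 0.2 kcal/mol, within the 0.4 kcal/mol allowed; the fluoro member stays the lower member, in the gas phase and in the conductor-like model of toluene.

How often such an estimate holds was counted on some computed cases of the class; for further cases it may hold less often.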